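`C[C@@H:4]1[CH2:7][C:8](CC#N)=[N:3]1>>C/[CH:4]=[N:3]\[C:8](CC#N)=[CH2:7]`

`C[C@H:4]1[CH2:7][C:8](c2ccc(C(F)(F)F)cc2)=[N:3]1>>C/[CH:4]=[N:3]\[C:8](c1ccc(C(F)(F)F)cc1)=[CH2:7]`

The pair shown is made of two reactions of a single class: from left to right as drawn, a four-electron ring opening of a 1-azetine each time.

What stays the same comes first: each reaction has one molecule on each side, a ring on the left and an open chain on the right, built from the same atoms. The ring on the left-hand side has four members, one nitrogen and three carbons. Going round it by the labels, it runs N3, C4, C7, C8 and back to N3. C4 carries a methyl group and one hydrogen, C7 is a methylene, and C8 is double-bonded to N3.

On the right-hand side, N3 stands between C8 and C4, and C7 is a terminal methylene on C8. The chain has two double bonds, linked through N3 and C8.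

Between the two sides, in both reactions, C7-C4 breaks and the ring is gone. C7-C8 rises to a double bond. N3-C4 rises to a double bond. C8-N3 drops to a single bond.

The one group that is changed sits on C8. The cyanomethyl member has a methylene bonded to C8, with the cyano group at its other end. The 4-(trifluoromethyl)phenyl member has a phenyl ring bonded to C8 through one ring carbon, with the trifluoromethyl group on the ring carbon opposite. On both sides of both reactions, the group stands directly on C8, an atom whose bonds change.

One definition serves both members: right-hand side less left-hand side, taken between the reactant and the product, each at its lowest located minimum; gas phase and electronic energy are common to the four reaction energies; two reaction energies within 1.0 kcal/mol of each other are too close to call; otherwise the more negative one is named as the lower; reactants and products keep the structures optimised at B3LYP-D3(BJ)/def2-SVP, at whichever level their energy is computed.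

The reaction energies at M06-2X/def2-TZVP are -3.7 kcal/mol (the cyanomethyl member) and -0.6 kcal/mol (the 4-(trifluoromethyl)phenyl member): a difference of 3.1 kcal/mol, and the cyanomethyl member lies lower.

Taken at ωB97M-V/def2-TZVP, the reaction energy is -1.9 kcal/mol in the cyanomethyl member's case and 1.2 kcal/mol in the 4-(trifluoromethyl)phenyl member's; the difference comes to 3.1 kcal/mol, and the lower value belongs to the cyanomethyl member.

The difference, the 4-(trifluoromethyl)phenyl member's reaction energy less the cyanomethyl member's, is what a formal exchange would cost or give: the 4-(trifluoromethyl)phenyl member's reaction forwards together with the cyanomethyl member's backwards.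

The step from M06-2X/def2-TZVP to ωB97M-V/def2-TZVP changes the reaction energy of the cyanomethyl member by +1.8 kcal/mol and that of the 4-(trifluoromethyl)phenyl member by +1.8 kcal/mol: the difference stays at +3.1 kcal/mol, the same to the tenth.

Within the class (399 counted pairs from 336 reactions), a pair's difference changes by a median of 0.2 kcal/mol, against 2.1 kcal/mol for a reaction energy alone, both as sizes; in eight pairs out of ten the change is 0.6 kcal/mol or less; a lower member can be named at M06-2X/def2-TZVP in 296 pairs: at ωB97M-V/def2-TZVP the same member is lower in 273, the other in none, and the call is too close in 23; this pair is part of that count.

Looking ahead to the next pair of this class, the difference at M06-2X/def2-TZVP is kept as the estimate at ωB97M-V/def2-TZVP, with 0.6 kcal/mol either way covering eight cases out of ten; of the 296 ranked pairs the ranking survives in 273; the 0.2 kcal/mol of a difference compares with 2.1 kcal/mol for a reaction energy on its own: at least double; the counts compare one setting with the other and give no verdict on either level.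

The rule holds exactly here: the difference is the same to the tenth at both settings; at M06-2X/def2-TZVP as at ωB97M-V/def2-TZVP, the lower reaction energy belongs to the cyanomethyl member.

How often such an estimate holds was counted on some computed cases of the class; for further cases it may hold less often.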